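On seeing `C[B:6](C)[C:2](C)(C)[C:3](CC#N)=[O:7]>>C[B:6](C)[O:7][C:3](CC#N)=[C:2](C)C`, the forecaster thought of the empty orbital on boron and the lone pairs on the carbonyl oxygen O7.

As drawn, from left to right, this step is a 1,3-shift of boron from carbon to oxygen in an alpha-boryl ketone.

In the drawn reactant, B6 carries two methyl groups and is bonded to C2. C2 also bears two methyl groups and is joined to the carbonyl carbon C3, which carries the cyanomethyl group. In the drawn product, B6 keeps its two methyl groups but is bonded to O7, and C2 and C3 are joined by a double bond. B6-C2 breaks and B6-O7 forms, C2-C3 rises to a double bond, and C3-O7 drops to a single bond.

The forecaster reasoned that the lone pairs of O7 could reach toward the boron. The forecaster argued that the product would gain a strong boron-oxygen bond in exchange for a weaker boron-carbon bond. The forecaster thought that the framework would hold the electrophilic boron and the nucleophilic oxygen close together. The forecaster concluded that these features should make the step favourable, and it guessed one figure for the barrier. The forecaster judged that the release of energy would come with considerable reorganisation at the boron centre. The forecaster expected the transition state to stand midway between reactant and product, and it guessed that the position would be central. The forecaster expected the boron-carbon bond to be stretched beyond its normal length at that point. The forecaster also expected the boron-oxygen bond to be fairly short there, and it guessed a figure for each of the two bonds.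

The calculation then takes up the same structures. Here the level is M06-2X/def2-TZVP//B3LYP-D3(BJ)/def2-SVP in the gas phase, energies are told in electronic energy and a barrier is measured from the reactant at its lowest located minimum, save where something else is named. From `CB(C)C(C)(C)C(=O)CC#N` to `CB(C)OC(CC#N)=C(C)C`, the path runs in one stage.

The opening question about the climb concerns the medium around the molecule. Going from the gas phase to the SMD (solvation model based on density) continuum model of toluene at B3LYP-D3(BJ)/def2-SVP, in electronic energy, moves the barrier, counted from the reactant at its lowest located minimum, by 0.0 kcal/mol: the two values count as about the same. Going from the gas phase to the SMD (solvation model based on density) continuum model of acetonitrile at B3LYP-D3(BJ)/def2-SVP, in electronic energy, moves the barrier, counted from the reactant at its lowest located minimum, by 0.5 kcal/mol: the two values count as about the same.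

How high is the climb itself? Level after level on the same structures (the saddle point and the minima on both sides, from B3LYP-D3(BJ)/def2-SVP), the barrier in electronic energy above the reactant at its lowest located minimum in the gas phase reads 14.8 kcal/mol at B3LYP-D3(BJ)/def2-SVP, 11.7 kcal/mol at PBE0-D3(BJ)/def2-SVP, 12.8 kcal/mol at PBE0-D3(BJ)/def2-TZVP, 16.8 kcal/mol at ωB97X-D/6-311+G(d,p) and 13.8 kcal/mol at M06-2X/def2-TZVP. The blind forecast of 20.0 kcal/mol for the barrier in electronic energy above the reactant at its lowest located minimum at M06-2X/def2-TZVP//B3LYP-D3(BJ)/def2-SVP in the gas phase lies 6.2 kcal/mol over the calculated value.

The energy of the whole step is the next matter. The calculation assigns the step a reaction energy that comes to -21.9 kcal/mol between the reactant and the product, each at its lowest located minimum, in electronic energy at M06-2X/def2-TZVP//B3LYP-D3(BJ)/def2-SVP in the gas phase.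

The geometry comes next, beginning with the bond that breaks. The computed path starts with B6-C2 measuring 1.61 Å at the reactant end of the path. Next comes B6-C2 measuring 1.87 Å at the transition state; the forecast of 1.95 Å for B6-C2 is 0.08 Å longer than the calculated value and counts as a hit.

The other drawn change is the new contact between boron and oxygen. The optimised structure has B6-O7 measuring 1.60 Å; the forecast of 1.65 Å for B6-O7 is 0.05 Å longer than the calculated value and counts as a hit. The path ends with B6-O7 measuring 1.37 Å at the product end of the path.

What happens to the electrons along the way? By bond order is meant the Wiberg bond order in the IAO basis, by charge the IAO charge, at B3LYP-D3(BJ)/def2-SVP. B6 shows a charge of 0.36 e on B6 at the reactant end of the path and then a charge of 0.30 e on B6 at the transition state. C2 has a charge of -0.13 e on C2 at the reactant end of the path and then a charge of -0.09 e on C2 at the transition state. O7 carries a charge of -0.39 e on O7 at the reactant end of the path and then a charge of -0.36 e on O7 at the transition state.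

How far have the bonds travelled at the top of the climb? The structure there carries a B6-O7 bond order of 0.67 and a B6-C2 bond order of 0.54. In the chain from C2 through C3 to O7, the calculation has a C2-C3 bond order of 1.25 and a C3-O7 bond order of 1.35. B6-O7 stands at 55% of its change in bond order, and B6-C2 stands at 41% of its change in bond order. The two forming and breaking bonds have made 48% of their change in bond order on average, with a synchronicity of 0.85 at the transition state.

The blind forecast that the transition state would be central holds: the transition state is central.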